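The tert-butyl member: `CC(C)(C)[C:3]#[N+:2][CH2-:4].Br[C:6]#[CH:7]>>CC(C)(C)[C:3]1=[N:2][CH2:4][C:6](Br)=[CH:7]1`

The ethyl member: `CC[C:3]#[N+:2][CH2-:4].Br[C:6]#[CH:7]>>CC[C:3]1=[N:2][CH2:4][C:6](Br)=[CH:7]1`

The pair shown is made of two reactions of a single class: each time, from left to right as drawn, a 1,3-dipolar cycloaddition of a nitrile ylide to an alkyne.

The tert-butyl member and the ethyl member have the same alkyne on the left-hand side, with bromine on C6 and hydrogen on C7, and the same nitrile ylide core: a triple bond joins C3 to N2, N2 bears a formal positive charge, and N2 is bonded to C4, a methylene carbon with a formal negative charge. On the right-hand side of each member stands one molecule, a five-membered ring of C3, N2, C4, C6 and C7 with no formal charges. The ring has two bonds that the left-hand side lacks: C3-C7 forms and C4-C6 forms. No bond breaks, and no atom leaves. C6-C7 drops to a double bond, and the carbon-nitrogen triple bond of the left-hand side stands as a double bond on the right-hand side. The one group that is changed is the substituent on C3: tert-butyl in the tert-butyl member, ethyl in the ethyl member. C3 is an atom whose bonds change, so the group sits directly on a reacting atom, on the left-hand side at the end of the ylide, on the right-hand side on the ring carbon between N2 and C7.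

One definition serves both members: right-hand side less left-hand side, taken between the separate, relaxed molecules of the two sides; which member has the lower, that is the more negative, reaction energy is said only for differences above 1.0 kcal/mol; the structures of reactants and products were optimised once, at B3LYP-D3(BJ)/def2-SVP, and their harmonic frequencies come from that level too; the reaction energies compared come from the single level B3LYP-D3(BJ)/def2-SVP, for the gas phase; the conditions behind a free energy are an ideal gas at 1 atm for each molecule, and 298.15 K; a product that is one molecule has less free motion than the two reactants had, and only the free energy counts that loss of entropy.

Taken in electronic energy, the reaction energy is -100.6 kcal/mol in the tert-butyl member's case and -100.8 kcal/mol in the ethyl member's; with a difference of 0.2 kcal/mol no lower member is named.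

For the reaction energy in free energy the calculation returns -81.9 kcal/mol for the tert-butyl member and -83.2 kcal/mol for the ethyl member; the difference comes to 1.3 kcal/mol, and the lower value belongs to the ethyl member.

The ethyl member's reaction energy less the tert-butyl member's equals the energy of an exchange on paper, in which the ethyl member's reaction runs forwards and the tert-butyl member's backwards.

On going from electronic energy to free energy the reaction energy of the tert-butyl member shifts by +18.7 kcal/mol, the one of the ethyl member by +17.6 kcal/mol; with its sign, the difference is -0.2 kcal/mol before and -1.3 kcal/mol after the change, 1.1 kcal/mol apart.

From 305 reactions of this class 330 pairs were formed and counted: a pair's difference changes by a median of 0.4 kcal/mol, against 19.2 kcal/mol for a reaction energy alone, both as sizes; in eight pairs out of ten the change is 0.8 kcal/mol or less; 193 pairs can be ranked in electronic energy, and in free energy the ranking is unchanged in 169, reversed in none and lost, as too close, in 24; this pair was itself counted for the class.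

If a pair is a new one of this class, take the difference in free energy to be its value in electronic energy: within 0.8 kcal/mol of that value eight times out of ten; in 169 of the 193 ranked pairs the lower member stays the same; a difference changes by 0.4 kcal/mol in the median, a reaction energy on its own shifts by 19.2 kcal/mol: at least twice as much; the counts compare one setting with the other and give no verdict on the harmonic treatment.

Carried over unchanged, this pair's difference would be off by 1.1 kcal/mol, outside the 0.8 kcal/mol allowed; no ranking can be given in electronic energy; in free energy the ethyl member is the lower.

How often such an estimate holds was counted on some computed cases of the class; for further cases it may hold less often.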